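Let us begin with what the forecaster has in front of it and what it lacks. It has the two structures, the bonds that change, the level, the medium and the question; it lacks every number of the calculation. We put the reaction on the board as drawn: `Clc1ccccc1[N:4]=[N+:8]=[N-:5].CO/[CH:7]=[CH:3]/[N+](=O)[O-]>>CO[C@H:7]1[N:4](c2ccccc2Cl)[N:8]=[N:5][C@@H:3]1[N+](=O)[O-]`. The step drawn here, read from left to right, is a 1,3-dipolar cycloaddition of an azide to an alkene. Partner A is `[N-:5]=[N+:8]=[N:4]c1ccccc1Cl`, which bears N4, N5 and N8, and partner B is `CO/[CH:7]=[CH:3]/[N+](=O)[O-]`, which bears C3 and C7.

Let us read the drawing before anything else. On partner A, N4 carries the aryl ring with its ortho chlorine, N8 stands in the middle of the azide chain and N5 is the terminal nitrogen. On partner B, C7 carries the methoxy group and C3 carries the nitro group. Two bonds form, N4-C7 and N5-C3, and they close a five-membered ring made of N4, N8, N5, C3 and C7. C7-C3 drops to a single bond and N4-N8 drops to a single bond.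

Here is the forecaster's reasoning, as we can retrace it. The forecaster reasoned that the methoxy and nitro groups would polarise the alkene strongly. It reasoned that the azide would donate into a low-lying acceptor orbital of the alkene. It expected the largest lobe of that orbital to sit on C7. N4-C7 should therefore run ahead at the transition state and be noticeably shorter. N5-C3 should lag and stay long, at the outer edge of bonding. The nitro group should also narrow the frontier gap and keep the barrier down. The forecaster judged that the transition state would be central, with both forming bonds still stretched and the alkene double bond only partly lost.

We turn to the optimised saddle point and take the forming bonds one at a time. The calculation places N4-C7 at 2.05 Å at the transition state. The forecast of 2.05 Å for N4-C7 proved exactly right, which counts as a hit. The same structure has N5-C3 at 2.09 Å. The forecast of 2.40 Å for N5-C3 proved 0.31 Å too long. For scale, the path ends with N4-C7 at 1.46 Å at the product end of the path and N5-C3 at 1.48 Å.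

How far have the bonds come? Bond orders are Wiberg bond orders in the IAO basis and charges are IAO charges, at B3LYP-D3(BJ)/def2-SVP. Along the path the bonds change in one stage. The saddle point carries an N4-C7 bond order of 0.36 at the transition state and an N5-C3 bond order of 0.39. Within the two partners the same structure keeps an N4-N8 bond order of 1.36, a C7-C3 bond order of 1.33 and an N5-N8 bond order of 2.07. On average the two forming bonds stand at 39% of their change in bond order. The blind forecast that the transition state would be central does not hold: this is an early transition state.

That leaves the energy of the step, which our board has left blank so far. Energies are given in electronic energy at ωB97M-V/def2-TZVP//B3LYP-D3(BJ)/def2-SVP in the gas phase and a barrier is counted from the complex of the two partners, unless something else is named. For the whole step the calculation gives a -19.7 kcal/mol reaction energy at ωB97M-V/def2-TZVP//B3LYP-D3(BJ)/def2-SVP in the gas phase, in electronic energy, between the minima at the two ends of the path. What does it take to bring the partners into the saddle-point geometry? The electronic distortion energy of partner B at B3LYP-D3(BJ)/def2-SVP in the gas phase, 11.1 kcal/mol, is smaller than that of partner A, 22.9 kcal/mol. Here the interaction between the reshaped partners comes in: the 22.9 kcal/mol of electronic energy to distort partner A, the 11.1 kcal/mol of electronic energy to distort partner B and the electronic interaction energy of -20.8 kcal/mol between them add up to the barrier of 13.2 kcal/mol in electronic energy above the separated molecules at B3LYP-D3(BJ)/def2-SVP in the gas phase. We close on the climb for the step itself, which the calculation puts at a barrier of 23.2 kcal/mol at ωB97M-V/def2-TZVP//B3LYP-D3(BJ)/def2-SVP in the gas phase, in electronic energy, above the complex of the two partners. The blind forecast of 14.0 kcal/mol for the barrier in electronic energy above the complex of the two partners at ωB97M-V/def2-TZVP//B3LYP-D3(BJ)/def2-SVP in the gas phase proved 9.2 kcal/mol too low.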